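On seeing `[CH2:5]=[NH+:6][CH2-:2].CC(C)O[CH:7]=[C:9](C)C>>CC(C)O[C@@H:7]1[CH2:2][NH:6][CH2:5][C:9]1(C)C` the forecaster reasoned that the species on the left, with its two carbon ends, would be the electron donor. The step drawn here, read from left to right, is a 1,3-dipolar cycloaddition of an azomethine ylide to an alkene. Partner A is `[CH2:5]=[NH+:6][CH2-:2]`, which bears C2, C5 and N6, and partner B is `C[C:9](C)=[CH:7]OC(C)C`, which bears C7 and C9.

What do the structures themselves settle? Two bonds form, C5-C9 and C2-C7, and the drawn product holds a five-membered ring of C2, N6, C5, C9 and C7. C9-C7, drawn double, drops to a single bond, and C5-N6 drops to a single bond too. C7 bears the isopropoxy oxygen, C9 bears two methyl groups, and C2 and C5 are methylene ends.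

What could a reader of these structures say beyond that? The forecaster expected C7 to be the relatively electron-poor end of the alkene. It reasoned that partner A would reach that carbon with the tighter contact, so C2-C7 should be short at the transition state. The two methyl groups on C9 should push C5-C9 further out, and that contact should be long. The forecaster judged partner B a poor match for a nucleophilic partner A, and it expected a real barrier above the complex of the two partners. It thought the closing of the ring should release much energy, so the transition state should be early.

What has to be known next is whether one saddle point joins the two ends. The path runs in one stage, and the saddle point carries a single imaginary frequency of 367i cm-1. How long is each new contact there? The optimised structure has C5-C9 at 2.36 Å at the transition state. The forecast of 2.60 Å for C5-C9 proved 0.24 Å too long. For the contact at C7 the geometry has C2-C7 at 2.53 Å. The forecast of 2.20 Å for C2-C7 proved 0.33 Å too short. What is the yardstick for these lengths? The ring in the calculation has C5-C9 at 1.55 Å at the product end of the path and C2-C7 at 1.55 Å. Which contact carries the motion across the saddle point? C5-C9 makes up 63% of the stretching of the two forming bonds in the imaginary mode, and C2-C7 makes up 37% of the stretching of the two forming bonds in the imaginary mode.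

Is a length enough to judge progress? Charges are IAO charges and bond orders are Wiberg bond orders in the IAO basis, at B3LYP-D3(BJ)/def2-SVP. The new contacts show a C5-C9 bond order of 0.27 at the transition state and a C2-C7 bond order of 0.25. The bonds already drawn show a C9-C7 bond order of 1.54, a C5-N6 bond order of 1.33 and an N6-C2 bond order of 1.31. On average the two forming bonds stand at 26% of their change in bond order. Where does that place the saddle point along the path? The blind forecast that the transition state would be early holds: the saddle point is early.

What remains is the energy. The level is ωB97M-V/def2-TZVP//B3LYP-D3(BJ)/def2-SVP in the gas phase, the energies are given in enthalpy and a barrier is counted from the complex of the two partners, unless something else is named. How much does the whole step release? The calculation places a reaction energy that comes to -61.9 kcal/mol in enthalpy between the minima at the two ends of the path at ωB97M-V/def2-TZVP//B3LYP-D3(BJ)/def2-SVP in the gas phase. What must be paid to reach the saddle point? Partner A calls for 7.3 kcal/mol of electronic energy to distort partner A into its transition-state shape at B3LYP-D3(BJ)/def2-SVP in the gas phase. Partner B calls for 7.8 kcal/mol of electronic energy to distort partner B into its transition-state shape at B3LYP-D3(BJ)/def2-SVP in the gas phase. Set against these costs is an electronic interaction energy of -13.4 kcal/mol between the two distorted partners at the transition state at B3LYP-D3(BJ)/def2-SVP in the gas phase. And how high is the barrier itself? On the geometries optimised at B3LYP-D3(BJ)/def2-SVP, the saddle point's and those of the minima on both sides, the barrier in enthalpy above the complex of the two partners in the gas phase comes to 6.8 kcal/mol at B3LYP-D3(BJ)/def2-SVP, 9.0 kcal/mol at B3LYP/6-31G(d), 6.0 kcal/mol at B3LYP-D3(BJ)/6-31G(d), 6.5 kcal/mol at PBE0-D3(BJ)/def2-TZVP and 8.2 kcal/mol at ωB97M-V/def2-TZVP. The blind forecast of 13.0 kcal/mol for the barrier in enthalpy above the complex of the two partners at ωB97M-V/def2-TZVP//B3LYP-D3(BJ)/def2-SVP in the gas phase proved 4.8 kcal/mol too high.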